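How high is the barrier when this ring starts to move?

`Cc1c[n:1]([C@@H:9]2[CH2:2][N:8]([C:7](c3ccc(Oc4ccccc4)cc3)=[O:4])[CH2:6][CH2:5][CH2:3]2)c(=O)[nH]c1=O`

The saturated ring runs C9-C2-N8-C6-C5-C3, and that ring is the moving part. N8 carries the benzoyl carbonyl at C7, whose aryl ring holds a phenoxy group at its far end, while C9 carries the methyl-bearing pyrimidinedione through N1. The step is a piperidine ring passing out of its chair. N1 on C9 is axial in the starting chair, and the path starts from this chair, which need not be the lower one. The ring sets out as a chair and ends as a boat-like form. Both energies and geometries were obtained with OrbMol v2 (a neural network potential).

The forecaster took the plain carbocycle as the baseline for both the barrier and the boat-like penalty. The amide nitrogen N8, held nearly flat by conjugation with the carbonyl at C7, opened the ring angle there and softened the twisting preference of a ring bond, and that was expected to lower both values slightly. The pyrimidinedione on C9 pressed against the axial hydrogen on C5 and across the ring, yet N8 carried no hydrogen, so the forecaster judged the crowding at the start to be modest. Leaving the chair released that crowding and let N1 move to a pseudo-equatorial place, which was taken to bring the end point down from the baseline. The aryl ether tail lay far off and was thought only to ride along, with small contacts from the amide rotamer and the heterocycle's carbonyl kept at the start and partly lost at the end. The forecaster therefore settled on a barrier a little below the baseline and an end point some way above the start.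

Now to the numbers, taken in the order the ring moves through them. The measure is gas-phase electronic energy, from the starting minimum, if nothing else is said. The ring passes over a saddle point 8.1 kcal/mol above the start in electronic energy. The barrier rests on a single starting conformer. The same path carries a free energy barrier of 8.0 kcal/mol at 298 K (low modes treated after Grimme). On the barrier in electronic energy the forecaster offered 9.3 kcal/mol, which is 1.2 kcal/mol too high. The total pucker of the ring reads 0.55 Å at the saddle point, against 0.54 Å in the chair and 0.73 Å in the boat-like form, and the tilt about N8-C7, counted from flat, is about 0° at the saddle point. The potential stands in for ωB97M-V with def2-TZVPD. The boat-like form sits behind 4.1 kcal/mol in electronic energy for the reverse step. The step stops short of the other chair, which was left out. The step ends 4.0 kcal/mol above its start in electronic energy, and in free energy at 298 K, end minus start is 3.8 kcal/mol. For end minus start in electronic energy the guess, 4.0 kcal/mol, equals what was computed.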